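Groups at the reacting atoms, straight off the drawing: `C=N[CH:6]=[CH2:4].[H]/N=[C:1](/C)[OH:3]>>[H]/N=[C:1](/C)[CH:6](N=C)[CH2:4][OH:3]`. This step is classed by the bonds that change in it: a carbon-carbon bond forms, a carbon-oxygen bond forms, a carbon-oxygen bond breaks and a carbon-carbon double bond becomes a single bond; the other members are steps that start from two molecules, taken from a public data set and computed anew, that share this pattern. For the class it counts which bonds change and which of them share an atom, nothing else in the molecules; no member has more than 10 non-hydrogen atoms. One partner is a short open chain, a vinyl group on the nitrogen of a methylene imine. C4 is the vinyl group's terminal methylene carbon, with two hydrogens and a double bond to C6. C6 bears one hydrogen and the imine nitrogen, whose own double bond runs on to a methylene carbon. The other partner is an imidic acid: C1 carries a methyl group, the hydroxyl oxygen O3 and a double bond to a nitrogen that bears one hydrogen. Two bonds form and one breaks: C1-C6 forms between the imidic carbon and the vinyl carbon next to nitrogen, O3-C4 forms between the hydroxyl oxygen and the terminal vinyl carbon, and C1-O3 breaks. C6-C4 drops to a single bond. At the saddle point C1, C6, C4 and O3 make up a ring of four atoms. New in the product is a hydroxymethyl group on C6: C4 now bears O3 as its hydroxyl group, and C6 bears C1, which now carries no oxygen. Counted from the separated molecules: electronic energies, gas phase, geometries from B3LYP-D3(BJ)/def2-SVP throughout. At B3LYP-D3(BJ)/def2-SVP this step's barrier is 60.5 kcal/mol, at ωB97M-V/def2-TZVP 66.9 kcal/mol: a move by +6.4 kcal/mol. Eight of ten of the 179 steps of its class computed alike show a move between +2.7 kcal/mol and +9.2 kcal/mol, with a median of +5.3 kcal/mol: this step lies inside that span. With the median of the class added, the barrier at B3LYP-D3(BJ)/def2-SVP met the one at ωB97M-V/def2-TZVP within 3.9 kcal/mol in eight of ten or more of the counted steps; the same sum and allowance serve for a next step computed alike. This step's own barriers, 60.5 kcal/mol at B3LYP-D3(BJ)/def2-SVP and 66.9 kcal/mol at ωB97M-V/def2-TZVP, differ by 6.4 kcal/mol; the class's median added gives a sum of 65.8 kcal/mol, 1.1 kcal/mol away: within the allowance. This step is one of the 179 steps counted.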